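Bonds to make in `CC[C:2]#[N+:5][CH2-:4].Clc1cccc([C:6]#[N:9])c1>>CC[C:2]1=[N:5][CH2:4][N:9]=[C:6]1c1cccc(Cl)c1`: C2-C6 and C4-N9 form, and no bond breaks outright.

The step drawn here, read from left to right, is a 1,3-dipolar cycloaddition of a nitrile ylide to a cyano group.

Now the partners, atom by atom. The ylide is a three-atom chain: C2, N5, C4. C2 carries an ethyl group and is triple-bonded to N5, which has the formal plus charge. N5 is singly bonded to C4, a methylene end with the formal minus charge. The other molecule is a benzene ring with a cyano group and, meta to it, a chlorine. C6 is the cyano carbon, attached to the benzene ring, and N9 is the cyano nitrogen. New bond C2-C6 links the ethyl-bearing carbon to the aryl-bearing carbon. New bond C4-N9 puts the methylene between N5 and N9. The product is a neutral five-membered ring of C2, N5, C4, N9 and C6, and C4 is its one saturated atom, with two hydrogens. C6-N9 is drawn triple in the cyano group and double in the product, and the ylide's carbon-nitrogen triple bond is drawn double there too.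

Nothing was optimised in a solvent model: the gas-phase geometries are kept, and the energy in such a model is computed on them as they are; a barrier is counted from the separated molecules; all barriers rest on electronic energies from B3LYP-D3(BJ)/def2-SVP. This step's barrier is 3.8 kcal/mol in the gas phase and 5.1 kcal/mol in a conductor-like polarizable continuum model of acetonitrile, and the shift is +1.3 kcal/mol. Among the steps counted for the class, 34 in all, this change of medium moves the barrier by +2.0 kcal/mol in the median; +0.4 kcal/mol to +3.8 kcal/mol covers eight of ten steps; this step belongs to those counted and lies within that span. As for a further step of this class, to get the barrier in the conductor-like model of acetonitrile, add 2.0 kcal/mol to the one in the gas phase; the margin on that is 1.8 kcal/mol (so far does the span reach from its median); no error of a continuum model is in that margin, only the spread of the shift; with 1.8 kcal/mol of margin on 2.0 kcal/mol, eight cases of ten share the sign of the shift, while its size runs from +0.4 kcal/mol to +3.8 kcal/mol: which way is settled, how far is not. Worked through for this step, 3.8 kcal/mol plus 2.0 kcal/mol equals 5.8 kcal/mol; the calculation in the conductor-like model of acetonitrile gives 5.1 kcal/mol; the gap, 0.7 kcal/mol, lies inside the margin; with nothing added the gap would be 1.3 kcal/mol.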